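`CC(=O)OC[C:8]1=[CH:9][C@@H:4](C)[N:2]=[N:7][CH2:1]1`

Two bonds break in this step, C4-N2 and C1-N7, each joining a ring carbon to a ring nitrogen. In the same step C4-C9 rises to a double bond, C8-C1 rises to a double bond, and N7-N2 goes from the double bond of the ring to the triple bond of dinitrogen, while C9-C8 drops to a single bond. The whole change is written `CC(=O)OC[C:8]1=[CH:9][C@@H:4](C)[N:2]=[N:7][CH2:1]1>>CC(=O)OC[C:8](/[CH:9]=[CH:4]/C)=[CH2:1].[N:2]#[N:7]`.

The reactant, `CC(=O)OC[C:8]1=[CH:9][C@@H:4](C)[N:2]=[N:7][CH2:1]1`, is a six-membered ring with two adjacent nitrogen atoms. Read around the ring, its atoms are C8, C9, C4, N2, N7 and C1. As drawn, the ring holds two double bonds, one joining the carbons C8 and C9 and one joining the two nitrogens. C4 is a stereogenic carbon that carries a methyl group and one hydrogen. C1 is a methylene carbon with two hydrogens, and C9 carries one hydrogen. C8 carries no hydrogen; its substituent is an acetoxymethyl group, a methylene carbon bonded through oxygen to an acetyl group.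

Two molecules come out of the step: dinitrogen, `[N:2]#[N:7]`, which consists of N2 and N7, and the open-chain diene `[CH2:1]=[C:8](/[CH:9]=[CH:4]/C)COC(C)=O`. The ring is gone, and the carbon chain of the diene runs from C1 through C8, C9 and C4 to the methyl carbon. C1 is now the methylene end of the diene. C8 is an inner diene carbon and keeps the acetoxymethyl group, with the ester unchanged as drawn. C4 is the other end of the diene and keeps its methyl group, and the double bond between C9 and C4 is drawn trans.

This reaction's class has a card, which rests on 36 reactions of our own computing; each is, as drawn, a retro-Diels-Alder loss of dinitrogen from a 3,6-dihydropyridazine to a diene, and has a path that joins its two ends; all of them are computed here along the path that forms the new stereogenic double bond in the (E) form, start from a 3,6-dihydropyridazine with groups beside nitrogen and on the double bond, and vary in the group on a double-bond carbon of 3,6-dihydropyridazine, with a fixed methyl group on the saturated ring carbon on the far side of the double bond. The level is ωB97M-V/def2-TZVP//B3LYP-D3(BJ)/def2-SVP in the gas phase, the energies are electronic, and a barrier counts from the minimum at the reactant end of the path. The card's barriers have a median of 12.3 kcal/mol; eight of ten lie between 11.6 kcal/mol and 12.9 kcal/mol. Tried on its own members, each left out in turn, the median of the others misses the calculated barrier by 0.5 kcal/mol on the mean; 97% of these estimates lie within two kcal/mol. Made without this reaction, the estimate is 12.3 kcal/mol. The calculation gives a barrier of 12.2 kcal/mol. This barrier lies inside the span in which eight of ten of the card's barriers lie. The estimate is 0.1 kcal/mol too high; this miss is smaller than the card's mean error, 0.5 kcal/mol. At the saddle point, for C4-N2 the card's middle eight tenths run from 1.84 Å to 1.90 Å, the card's estimate is 1.88 Å, the calculated length 1.87 Å; for C1-N7 the card's middle eight tenths run from 1.74 Å to 1.81 Å, the card's estimate is 1.77 Å, the calculated length 1.79 Å. By how far its bonds have changed, this is an early transition state.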